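`COC[N:2]=[N+:8]=[N-:1].CCO[CH:9]=[C:3](C)C`

What does an azide cycloaddition do when the group on C9 of the alkene is ethoxy in one case and cyanomethyl in the other?

Let us begin with the drawings and take our time over them. The ethoxy member is `COC[N:2]=[N+:8]=[N-:1].CCO[CH:9]=[C:3](C)C>>CCO[C@H:9]1[N:2](COC)[N:8]=[N:1][C:3]1(C)C`. The cyanomethyl member is `COC[N:2]=[N+:8]=[N-:1].C[C:3](C)=[CH:9]CC#N>>COC[N:2]1[N:8]=[N:1][C:3](C)(C)[C@H:9]1CC#N`. The azide is the same methoxymethyl azide in both, with its methoxymethyl group on N2. The alkene carries two methyl groups on C3 in both. Two bonds form: N2-C9 and N1-C3. They close a ring of five atoms, made up of C9, N2, N8, N1 and C3. So the group that varies stands directly on a reacting atom, on C9, the carbon that receives N2. In the ethoxy member an oxygen is joined straight to C9. In the cyanomethyl member a methylene carbon stands between C9 and the cyano group.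

Now consider what one would expect from the structures alone. The forecaster reasoned that the two methyl groups on C3 would make the alkene the donor toward the azide. The ethoxy oxygen should push a lone pair into the double bond and raise the donor level of the alkene. The forecaster reasoned that the cyanomethyl group would act as a mild inductive withdrawer and would slightly lower that level. The forecaster concluded that the ethoxy member would have the lower barrier, and it guessed a size for the gap as well.

Energies now: unless something else is named, barriers are counted from the separated molecules and given in electronic energy, in the gas phase, at ωB97M-V/def2-TZVP//B3LYP-D3(BJ)/def2-SVP. The blind forecast that the ethoxy member would have the lower barrier holds: the barrier in electronic energy above the separated molecules at ωB97M-V/def2-TZVP//B3LYP-D3(BJ)/def2-SVP in the gas phase for the cyanomethyl member, 20.8 kcal/mol, is higher than that for the ethoxy member, 19.2 kcal/mol. On the size of the difference, the blind forecast of 3.0 kcal/mol for the gap by which the ethoxy member would lie below the other, both barriers taken in electronic energy above the separated molecules at ωB97M-V/def2-TZVP//B3LYP-D3(BJ)/def2-SVP in the gas phase, came out 1.4 kcal/mol too large, which counts as a hit. In the calculation, the barrier in electronic energy above the separated molecules at ωB97M-V/def2-TZVP//B3LYP-D3(BJ)/def2-SVP in the gas phase of the ethoxy member lies 1.6 kcal/mol below that of the cyanomethyl member.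

Next, let us open up the two transition states. Bond orders are Wiberg bond orders in the IAO basis and charges are IAO charges, at B3LYP-D3(BJ)/def2-SVP. The transition state is early in both members. Start at the atom that carries the group, with N2-C9. The two members are about the same in the share of its change in bond order that N2-C9 has made and the charge on N1, all at the transition state. The other new bond is N1-C3. The share of its change in bond order that N1-C3 has made at the transition state of the cyanomethyl member, 35%, is smaller than that at the transition state of the ethoxy member, 43%. Within one member, at the transition state of the ethoxy member, N1-C3 is further along than N2-C9.

Now the charge on C9 itself. The charge on C9 at the transition state of the cyanomethyl member, -0.10 e, is more negative than that at the transition state of the ethoxy member, 0.10 e. At C3, the other alkene carbon, the cyanomethyl member shows a charge of 0.03 e on C3 at the transition state of the cyanomethyl member, and the ethoxy member shows a charge of 0.01 e on C3 at the transition state of the ethoxy member.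

Where does the step end? The reaction energy in electronic energy between the separate, relaxed molecules of the two sides at ωB97M-V/def2-TZVP//B3LYP-D3(BJ)/def2-SVP in the gas phase for the ethoxy member, -36.7 kcal/mol, is lower than that for the cyanomethyl member, -34.2 kcal/mol. One more look at the barriers: the barrier in electronic energy above the separated molecules at B3LYP-D3(BJ)/def2-SVP in the gas phase for the cyanomethyl member, 13.1 kcal/mol, and that for the ethoxy member, 12.4 kcal/mol, are about the same.

That leaves N2, the azide nitrogen that bonds to C9. The charge on N2 at the transition state of the ethoxy member, -0.30 e, is more negative than that at the transition state of the cyanomethyl member, -0.24 e. Does the barrier go with the charge on N2 in this pair?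

In this pair the lower barrier in electronic energy above the separated molecules at ωB97M-V/def2-TZVP//B3LYP-D3(BJ)/def2-SVP in the gas phase goes with the more negative charge on N2 at the transition state.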